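Looking at `CC(=O)[C:2]1(O)[O:6][C:7](C)=[CH:5]1`, the forecaster thought at once of a four-membered ring waiting to open. Let us draw what it saw. C2 carries a hydroxyl group and an acetyl group, and it is joined in the ring to O6 and to C5. C7 carries a methyl group and closes the ring between O6 and C5. On the way to `CC(=O)/[C:2](O)=[CH:5]/[C:7](C)=[O:6]` the C2-O6 bond breaks, C2-C5 rises to a double bond, C7-C5 drops to a single bond, and C7-O6 rises to a double bond. Four atoms, four bonds, all inside the one ring.

Now the reasoning toward the barrier. The forecaster reasoned that the hydroxyl group on C2 would push electron density toward that carbon as the bond to oxygen stretches. It reasoned that the acetyl and methyl groups would stabilize the developing conjugated system, and it expected an easier climb than for an unsubstituted ring. For the geometry, the forecaster assumed that the breaking bond would start near an ordinary single-bond length and should stretch by a typical amount before the saddle point. For the position, the forecaster expected a strong release of energy from a conjugated open-chain product, and it concluded that the transition state should be early.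

We turn to what the calculation gives, geometry first. The ring bond to oxygen appears as C2-O6 at 1.51 Å at the reactant end of the path, and at the saddle point we find C2-O6 at 2.20 Å at the transition state. The mode that carries the molecule across has a single imaginary frequency of 457i cm-1. A word on the bookkeeping before we read the electrons: the bond orders are of Wiberg's kind, in the IAO basis and the charges are IAO charges, at B3LYP-D3(BJ)/def2-SVP. The calculation gives C2-O6 with a bond order of 0.26 at the transition state, and beside it C2-C5 with a bond order of 1.10. The other two ring bonds come out as C7-C5 with a bond order of 1.41 and C7-O6 with a bond order of 1.41. On the breaking bond, C2-O6 has covered 74% of the way to its product bond order. As for the course of the path, along the path the bonds change in one stage. The oxygen goes from O6 with a charge of -0.42 e at the reactant end of the path to O6 with a charge of -0.55 e at the transition state.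

Now we need energies, and a convention for them: unless something else is named, an energy here is an electronic energy at M06-2X/def2-TZVP on geometries from B3LYP-D3(BJ)/def2-SVP in the gas phase, and a barrier is counted from the minimum at the reactant end of the path. For the climb out of the ring the calculation gives a barrier of 25.6 kcal/mol in electronic energy above the minimum at the reactant end of the path at M06-2X/def2-TZVP//B3LYP-D3(BJ)/def2-SVP in the gas phase. Across the methods, on this one geometry the barrier in electronic energy above the minimum at the reactant end of the path in the gas phase comes to 18.1 kcal/mol at B3LYP-D3(BJ)/def2-SVP, 22.6 kcal/mol at ωB97M-V/def2-TZVP and 25.6 kcal/mol at M06-2X/def2-TZVP. For the whole step the calculation gives a reaction energy of -34.1 kcal/mol in electronic energy between the minima at the two ends of the path at M06-2X/def2-TZVP//B3LYP-D3(BJ)/def2-SVP in the gas phase.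

We can now go down the board item by item. On the barrier: the blind forecast of 21.0 kcal/mol for the barrier in electronic energy above the minimum at the reactant end of the path at M06-2X/def2-TZVP//B3LYP-D3(BJ)/def2-SVP in the gas phase came out 4.6 kcal/mol too low. On the length of the breaking bond: the blind forecast of 1.93 Å for C2-O6 at the transition state came out 0.27 Å too short. On the position of the saddle point along the path: the blind forecast that the transition state would be early does not hold: the transition state is late.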